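`FC(F)(F)C1(C(F)(F)F)C[C:4](=[O+:1][O-:6])C1`

C4-O6 has to form and C4-O1 drops to a single bond: those are the two changes to track in this step. The reaction as drawn: `FC(F)(F)C1(C(F)(F)F)C[C:4](=[O+:1][O-:6])C1>>FC(F)(F)C1(C(F)(F)F)C[C:4]2(C1)[O:6][O:1]2`. As drawn, from left to right, this step is a closure of a carbonyl oxide to a dioxirane.

Reading the left side: the skeleton is a four-membered carbon ring. One ring carbon bears two trifluoromethyl groups, and two methylene groups link it to the ring carbon across from it. That carbon across the ring is C4. C4 is double-bonded to O1 as drawn and has three neighbours. O1 is drawn with a plus sign, and O6, bonded to O1 on its other side, is drawn with a minus sign. O6 has one neighbour. C4 and O6 are both bonded to O1 on the left, so the new bond joins the two ends of one three-atom chain.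

Reading the right side: the four-membered ring is still there, with both trifluoromethyl groups in place. A three-membered ring of one carbon and two oxygens now shares one carbon with it. That shared carbon is C4, which has four neighbours: two methylene carbons, O1 and O6. Neither sign remains on the right. The two oxygens are bonded to one another on both sides.

That covers the drawings. What stays open is how high the step climbs and where its transition state lies. Unless something else is named, barriers are counted from the minimum at the reactant end of the path and given in electronic energy, in the gas phase, at B3LYP-D3(BJ)/def2-SVP. By bond order is meant the Wiberg bond order in the IAO basis. The path has a single stage.

Now for the path itself, with an eye on C4-O6. 3% of the way along the stretch of the path in which the bonds change, the electronic energy at B3LYP-D3(BJ)/def2-SVP in the gas phase lies 19.6 kcal/mol above the minimum at the reactant end of the path; C4-O6 measures 1.98 Å (bond order 0.36).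

Where does the transition state lie? 5% of the stretch of the path in which the bonds change lies before the transition state.

How high is the barrier? The calculation has a barrier that comes to 19.6 kcal/mol above the minimum at the reactant end of the path, in electronic energy at B3LYP-D3(BJ)/def2-SVP in the gas phase. Beside it stands a barrier that comes to 16.8 kcal/mol above the minimum at the reactant end of the path, in electronic energy at ωB97M-V/def2-TZVP//B3LYP-D3(BJ)/def2-SVP in the gas phase.

How far has the bond change come at the transition state? Judged by how far the bond change has come at the transition state, 10% (under 40% early, over 60% late), the transition state is early; the per cent of the stretch says where it lies on the way, which is another measure.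

At what point of the stretch is C4-O6 midway through its change? C4-O6 reaches half of its change at 40% of the stretch of the path in which the bonds change.

Then C4-O6 once more, the new bond. 97% of the way along the stretch of the path in which the bonds change, the electronic energy at B3LYP-D3(BJ)/def2-SVP in the gas phase lies 9.4 kcal/mol below the minimum at the reactant end of the path; C4-O6 measures 1.46 Å (bond order 0.91). From the point at 97% of that stretch the energy has 14.4 kcal/mol yet to fall to the minimum at the product end of the path. For the step as a whole, the calculation finds a -23.8 kcal/mol reaction energy between the minima at the two ends of the path, in electronic energy at B3LYP-D3(BJ)/def2-SVP in the gas phase.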